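I start with what is drawn: `O=c1o[cH:1][c:7](-c2ccccc2)[cH:9][cH:2]1.FC(F)[C:4]#[CH:5]>>O=C1O[C@@H:1]2[C:7](c3ccccc3)=[CH:9][C@H:2]1[C:4](C(F)F)=[CH:5]2`. The left partner is a six-membered lactone ring, `O=c1[cH:2][cH:9][c:7](-c2ccccc2)[cH:1]o1`. C1 carries the ring oxygen, and C2 sits next to the carbonyl carbon. C7 carries a phenyl group, and C9 between C7 and C2 carries only hydrogen. The right partner is `[CH:5]#[C:4]C(F)F`, a terminal alkyne. C4 bears the difluoromethyl group and C5 bears hydrogen. Two bonds form, C2-C4 and C1-C5. C2-C9 and C7-C1 drop to single bonds, and C9-C7 rises to a double bond. C4-C5 goes from triple to double as drawn.

Now the one change. The second member has a trifluoromethyl group on C7: `O=c1[cH:2][cH:9][c:7](C(F)(F)F)[cH:1]o1`. C7 forms no new bond. It is joined to C1, which does, and the changed group sits right there, next to a reacting atom.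

What should that group do? The forecaster reasoned that phenyl would push electron density into the diene. It expected this to raise the occupied frontier level. That should help the interaction with an alkyne the forecaster judged electron-poor. The forecaster thought the trifluoromethyl group would drain electron density and lower that level. It expected the phenyl member to have the lower barrier, and it guessed a size for the gap.

What follows is electronic energy at ωB97M-V/def2-TZVP on geometries from B3LYP-D3(BJ)/def2-SVP in the gas phase wherever nothing else is named, with each barrier counted from the separated molecules. The blind forecast that the phenyl member would have the lower barrier holds: the barrier in electronic energy above the separated molecules at ωB97M-V/def2-TZVP//B3LYP-D3(BJ)/def2-SVP in the gas phase for the trifluoromethyl member, 20.5 kcal/mol, is higher than that for the phenyl member, 18.2 kcal/mol. On the size of the gap, the blind forecast of 2.0 kcal/mol for the gap by which the phenyl member would lie below the other, both barriers taken in electronic energy above the separated molecules at ωB97M-V/def2-TZVP//B3LYP-D3(BJ)/def2-SVP in the gas phase, came out 0.3 kcal/mol too small, which counts as a hit. I write the change down from one member to the other: the barrier in electronic energy above the separated molecules at ωB97M-V/def2-TZVP//B3LYP-D3(BJ)/def2-SVP in the gas phase of the phenyl member lies 2.3 kcal/mol below that of the trifluoromethyl member.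

Now I go to the transition state of each member. One term needs fixing here: by bond order is meant the Wiberg bond order in the IAO basis, at B3LYP-D3(BJ)/def2-SVP. I take the forming bonds as a pair, C1-C5 beside the changed carbon, then C2-C4 at the other terminus. C1-C5 at the transition state of the trifluoromethyl member, 2.16 Å, is shorter than C2-C4, 2.32 Å. C2-C4 at the transition state of the phenyl member, 2.34 Å, is longer than C1-C5, 2.15 Å. I set the pair side by side: the two members are about the same in the C2-C4 distance, the C1-C5 distance, the share of its change in bond order that C2-C4 has made and the share of its change in bond order that C1-C5 has made, all at the transition state. Next I place the saddle point on the path: the transition state is early in both members.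

I follow the step to its end, the bridged product, and the reaction energy in electronic energy between the separate, relaxed molecules of the two sides at ωB97M-V/def2-TZVP//B3LYP-D3(BJ)/def2-SVP in the gas phase for the phenyl member, -46.2 kcal/mol, is lower than that for the trifluoromethyl member, -44.9 kcal/mol. I return to the two barriers at the geometry step: the barrier in electronic energy above the separated molecules at B3LYP-D3(BJ)/def2-SVP in the gas phase for the phenyl member, 14.0 kcal/mol, is lower than that for the trifluoromethyl member, 15.8 kcal/mol.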